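What barrier does this step have at each level of theory, and how far does each barrier differ from the one at the level of the geometry?

The ring of reacting atoms at the saddle point of `O=[S@@:6](c1cccc(F)c1)[O:2][CH2:3][C:4](Cl)=[CH2:7]>>O=[S:6](c1cccc(F)c1)([CH2:7][C:4](Cl)=[CH2:3])=[O:2]` has five atoms: S6, O2, C3, C4 and C7. The step drawn here, read from left to right, is a [2,3] rearrangement of an allyl sulfinate to an allyl sulfone. On the left, S6 carries the fluorinated benzene ring, an oxygen drawn double and O2. O2 is joined to C3, and C3 to C4, which bears the chlorine and is double-bonded to C7. On the right, C7 stands on S6. The new bond C7-S6 forms and C3-O2 breaks. C7-C4 drops to a single bond, C4-C3 rises to a double bond, and O2-S6 rises to a double bond.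

The saddle point and the minima on both sides were optimised at B3LYP-D3(BJ)/def2-SVP, and every other level is a single point on those geometries. What barrier does each level give for this saddle point? What reaction energy does each level give for these two minima? How far does each barrier stand from the one at the level of the geometry?

Here the level is B3LYP-D3(BJ)/def2-SVP in the gas phase, energies are told in electronic energy and a barrier is measured from the reactant at its lowest located minimum, save where something else is named. At the level of the geometry, the step has a barrier that comes to 36.9 kcal/mol in electronic energy above the reactant at its lowest located minimum at B3LYP-D3(BJ)/def2-SVP in the gas phase. The first single point gives a barrier that comes to 30.3 kcal/mol in electronic energy above the reactant at its lowest located minimum at B3LYP-D3(BJ)/def2-TZVP//B3LYP-D3(BJ)/def2-SVP in the gas phase. The second yields a barrier that comes to 31.7 kcal/mol in electronic energy above the reactant at its lowest located minimum at PBE0-D3(BJ)/def2-TZVP//B3LYP-D3(BJ)/def2-SVP in the gas phase. Then comes a barrier that comes to 39.3 kcal/mol in electronic energy above the reactant at its lowest located minimum at M06-2X/def2-TZVP//B3LYP-D3(BJ)/def2-SVP in the gas phase. The same saddle point also carries a barrier that comes to 43.6 kcal/mol in electronic energy above the reactant at its lowest located minimum at M06-2X/6-311+G(d,p)//B3LYP-D3(BJ)/def2-SVP in the gas phase. The last single point gives a barrier that comes to 43.3 kcal/mol in electronic energy above the reactant at its lowest located minimum at ωB97X-D/def2-SVP//B3LYP-D3(BJ)/def2-SVP in the gas phase.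

Now the reaction energies, in the same order of levels. The two minima start with a reaction energy of 4.3 kcal/mol in electronic energy between the reactant and the product, each at its lowest located minimum at B3LYP-D3(BJ)/def2-SVP in the gas phase. The first single point gives a reaction energy of -10.2 kcal/mol in electronic energy between the reactant and the product, each at its lowest located minimum at B3LYP-D3(BJ)/def2-TZVP//B3LYP-D3(BJ)/def2-SVP in the gas phase. The second yields a reaction energy of -13.2 kcal/mol in electronic energy between the reactant and the product, each at its lowest located minimum at PBE0-D3(BJ)/def2-TZVP//B3LYP-D3(BJ)/def2-SVP in the gas phase. Then comes a reaction energy of -7.6 kcal/mol in electronic energy between the reactant and the product, each at its lowest located minimum at M06-2X/def2-TZVP//B3LYP-D3(BJ)/def2-SVP in the gas phase. The same pair of minima also carries a reaction energy of 2.6 kcal/mol in electronic energy between the reactant and the product, each at its lowest located minimum at M06-2X/6-311+G(d,p)//B3LYP-D3(BJ)/def2-SVP in the gas phase. The last single point gives a reaction energy of 2.7 kcal/mol in electronic energy between the reactant and the product, each at its lowest located minimum at ωB97X-D/def2-SVP//B3LYP-D3(BJ)/def2-SVP in the gas phase.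

That leaves the differences between the barriers, level by level. With B3LYP-D3(BJ)/def2-SVP as the reference, B3LYP-D3(BJ)/def2-TZVP//B3LYP-D3(BJ)/def2-SVP gives a barrier, counted from the reactant at its lowest located minimum, that is 6.6 kcal/mol lower, in electronic energy in the gas phase. Next, with B3LYP-D3(BJ)/def2-SVP as the reference, PBE0-D3(BJ)/def2-TZVP//B3LYP-D3(BJ)/def2-SVP gives a barrier, counted from the reactant at its lowest located minimum, that is 5.2 kcal/mol lower, in electronic energy in the gas phase. For the third single point, with B3LYP-D3(BJ)/def2-SVP as the reference, M06-2X/def2-TZVP//B3LYP-D3(BJ)/def2-SVP gives a barrier, counted from the reactant at its lowest located minimum, that is 2.4 kcal/mol higher, in electronic energy in the gas phase. For the fourth, with B3LYP-D3(BJ)/def2-SVP as the reference, M06-2X/6-311+G(d,p)//B3LYP-D3(BJ)/def2-SVP gives a barrier, counted from the reactant at its lowest located minimum, that is 6.7 kcal/mol higher, in electronic energy in the gas phase. Finally, with B3LYP-D3(BJ)/def2-SVP as the reference, ωB97X-D/def2-SVP//B3LYP-D3(BJ)/def2-SVP gives a barrier, counted from the reactant at its lowest located minimum, that is 6.4 kcal/mol higher, in electronic energy in the gas phase.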